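In `[CH2:11]=[CH:1][CH2:5][O:7][c:2]1cc[cH:4][c:9](C(=O)OCC)[cH:3]1` the ethyl ester group is bonded to the ring carbon C9 and the ether oxygen O7 to the ring carbon C2. Between them stands C3, a ring carbon bearing one hydrogen and bonded to both C2 and C9, while C4, also bearing one hydrogen, is the other ring neighbour of C9. From O7 the allyl chain runs through the methylene carbon C5 to the alkene carbon C1 and on to the terminal methylene carbon C11. The reaction as drawn is `CCOC(=O)[c:9]1[cH:4]cc[c:2]([O:7][CH2:5][CH:1]=[CH2:11])[cH:3]1>>CCOC(=O)[C:9]1=[CH:4]C=C[C:2](=[O:7])[C@H:3]1[CH2:11][CH:1]=[CH2:5]`. The step drawn here, read from left to right, is a Claisen-type [3,3]-sigmatropic rearrangement of an allyl vinyl or allyl aryl ether, sulfide or amine. One carbon-carbon bond is new: C3-C11 forms, joining the terminal carbon of the chain to the ring carbon beside the ester-bearing C9. One bond is lost: O7-C5 breaks, and the chain leaves oxygen. The other changes are changes of bond order. C2-O7 rises to a double bond, which makes C2 a ketone carbon. C5-C1 rises to a double bond and C1-C11 drops to a single bond, so the alkene of the chain now lies at its far end from the ring. In the ring, C3-C2 drops to a single bond, C9-C3 drops to a single bond, and C4-C9 rises to a double bond. The product `[CH2:5]=[CH:1][CH2:11][C@@H:3]1[C:2](=[O:7])C=C[CH:4]=[C:9]1C(=O)OCC` is a six-membered cyclohexadienone with a new stereocentre at C3, which bears one hydrogen and the allyl chain; the ester group stays on C9. At the saddle point six of the eight labelled atoms form a ring in a boat shape, and C9 and C4 stand outside it. On geometries from B3LYP-D3(BJ)/def2-SVP throughout: electronic energies in the gas phase, with barriers from the reactant at its lowest located minimum. Between B3LYP-D3(BJ)/def2-SVP and ωB97M-V/def2-TZVP this step's barrier moves by +7.1 kcal/mol: from 36.9 kcal/mol to 44.0 kcal/mol. Of its class 2,091 steps are computed alike: for them that move has a median of +6.1 kcal/mol, and eight of ten lie between +4.8 kcal/mol and +7.6 kcal/mol: this step lies inside that span. What to allow for on a next step of this class computed alike: 1.5 kcal/mol around the barrier at B3LYP-D3(BJ)/def2-SVP with the class's median added, as in eight of ten or more of these steps. Held against this step: the sum, 43.0 kcal/mol, lies 1.0 kcal/mol from the barrier at ωB97M-V/def2-TZVP, 44.0 kcal/mol: inside the allowance.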